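`c1ccc([N+:4](=[NH:3])[NH-:1])cc1.[CH:8]#[CH:7]`

The one substituent in the drawing is a phenyl group, and it sits on N4, the middle atom of a chain of three nitrogens: `c1ccc([N+:4](=[NH:3])[NH-:1])cc1.[CH:8]#[CH:7]>>c1ccc([N:4]2[NH:3][CH:8]=[CH:7][NH:1]2)cc1`. The step drawn here, read from left to right, is a 1,3-dipolar cycloaddition of an azimine to an alkyne.

Two molecules stand on the left. The first is the azimine, with its chain N3, N4, N1. N4 bears the phenyl group and a formal positive charge, and it has a double bond to N3. N3, at one end of the chain, carries one hydrogen and no formal charge. N1, at the other end, carries one hydrogen and a formal negative charge. No carbon group stands on N3 or on N1, and the phenyl group is therefore a neighbour of both reacting ends, attached through N4.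

The second molecule is the alkyne, two carbons C8 and C7 joined by a triple bond. Each carbon carries one hydrogen and nothing else, and the alkyne has no substituent at all.

The reacting ends are N3 and N1 on one side, C8 and C7 on the other. Two bonds form: N3-C8 and N1-C7. Each of them links an end of the nitrogen chain to a carbon of the alkyne. In the same step N3-N4 drops to a single bond, and C8-C7 drops to a double bond. No bond breaks in the drawing, and no hydrogen changes its atom.

The product holds a new five-membered ring of N4, N3, C8, C7 and N1. N3 and N1 now each bear a hydrogen and a new bond to carbon, C8 and C7 each bear a hydrogen and share a double bond, and N4 bears the phenyl group. The formal charges of the azimine are gone.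

In this class two molecules meet at the saddle point; level, geometries and harmonic frequencies: B3LYP-D3(BJ)/def2-SVP; ideal gases, 298.15 K, 1 atm each; barriers count from the separated molecules. A Gibbs free energy of activation adds to the electronic barrier the changes in zero-point energy, thermal enthalpy and, times minus the temperature, entropy. 8.6 kcal/mol in electronic energy, 20.1 kcal/mol in free energy: a correction of +11.5 kcal/mol. By itself the entropy term is +11.1 kcal/mol: two molecules that moved freely are one unit at the saddle point, and that motion is now vibration. 338 reactions counted for the class: a median correction of +13.7 kcal/mol, four in five between +12.1 kcal/mol and +14.7 kcal/mol; here it lies under that range. A margin of 1.6 kcal/mol around the electronic barrier plus 13.7 kcal/mol took in at least four in five of these reactions: keep it for a further reaction. This reaction's own sum, 22.3 kcal/mol, misses the computed 20.1 kcal/mol by 2.2 kcal/mol: outside the margin.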